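`[CH2:6]1[N:7]([CH2:8][CH2:5][CH2:3][C@H:1]1[C:4](OCC)=O)[C:2](Nc1cc2c(nc(c(n2)-c2occc2)-c2occc2)cc1)=[O:9]`

We start at the edges of the ring, with the groups that hang on it: an ethyl ester on C1 and a urea on N7. The urea's outer nitrogen leads out to a quinoxaline that carries furan rings on neighbouring carbons, far along the chain from the atoms we care about. Here is the whole molecule on the board: `[CH2:6]1[N:7]([CH2:8][CH2:5][CH2:3][C@H:1]1[C:4](OCC)=O)[C:2](Nc1cc2c(nc(c(n2)-c2occc2)-c2occc2)cc1)=[O:9]` Let us walk the moving part, C1-C6-N7-C8-C5-C3, atom by atom. C1 bears one hydrogen and the ester carbon C4, while C3, C5, C8 and C6 are methylene carbons, and C6 completes the ring back to C1. C2 is the urea carbon on N7, and it holds O9 as its carbonyl oxygen. The motion is a piperidine ring moving out of its chair. C4 on C1 is equatorial in the starting chair. The geometries and energies stem from the neural network potential OrbMol v2.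

The forecaster looked at the drawing and reasoned that the lone pair on N7 spread into the C2-O9 carbonyl and held that nitrogen nearly planar. That flattening, the forecaster thought, eased the torsional cost at the ring bonds to nitrogen and put the barrier somewhat under that of plain cyclohexane. The forecaster pictured the top as a half-chair or envelope, with the eclipsing gathered in the all-carbon stretch C1-C3-C5-C8 and the flattened section sitting around N7. The ester on C1 was judged able to stay pseudo-equatorial along the way, adding only a little through gauche contact with the urea plane. The crowding of the hydrogens on C6 and C8 against that plane was taken to change only mildly during the motion. The aryl group was treated as a remote spectator, and the forecast settled on a barrier a little under that of cyclohexane.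

Now we leave the forecast on the board and walk the computed path from start to end, reading the atoms in turn. Which forms does the path join? The ring begins as a chair and ends as a boat-like form. What does the ring nitrogen do along the way? The angle sum at N7 reads 360° at the top, against about 355° in the chair and about 355° in the boat-like form. The departure from flat about N7-C2 is about 5° at the top. What happens to the ester? A turn about C4-C1 comes with the motion. The potential was built to copy ωB97M-V in def2-TZVPD. What does the pass cost us? Counting starts at the starting minimum, with gas-phase electronic energy. A saddle point 5.5 kcal/mol above the start crowns the path. The path was traced from one starting conformer. The end lies at 0.5 kcal/mol against the start, which counts as level. The guess for the barrier, 9.8 kcal/mol, lay 4.3 kcal/mol too high. We write that beside the forecast on the board. The opposite chair lies beyond this step and was left out.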